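Question: for the ring closure `O/[C:1]([O-:2])=[C:6](\O)[NH+:8]=[CH2:3]>>O[C:1]1=[C:6](O)[NH:8][CH2:3][O:2]1`, how high is the barrier, and by how much does the number move when the saddle point and its minima are taken to other levels of theory?

Answer. One bond has to be made: C3-O2 forms, and the drawn structures show no bond that breaks. In the reactant `O/[C:1]([O-:2])=[C:6](\O)[NH+:8]=[CH2:3]` the oxygen O2 carries the negative formal charge and sits on C1. The methylene carbon C3 is doubly bonded to N8, which carries the positive formal charge. C1 and N8 are both joined to C6, so the chain O2, C1, C6, N8, C3 can close on itself. In the same step C3-N8 drops to a single bond, and both formal charges vanish in the product `O[C:1]1=[C:6](O)[NH:8][CH2:3][O:2]1`. At the saddle point the reacting atoms form a ring of five atoms.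

What does it cost to bring O2 and C3 into bonding contact, and where does the product lie against the reactant? An energy needs its convention: the level is B3LYP-D3(BJ)/def2-SVP in the gas phase and the energies are given in electronic energy, unless something else is named; a barrier is counted from the minimum at the reactant end of the path. For the closure the optimisation yields a 25.2 kcal/mol barrier in electronic energy above the minimum at the reactant end of the path at B3LYP-D3(BJ)/def2-SVP in the gas phase. The product end of the path comes with a reaction energy of 11.3 kcal/mol in electronic energy between the minima at the two ends of the path at B3LYP-D3(BJ)/def2-SVP in the gas phase.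

How much of this number belongs to the dispersion term? Leaving the term out gives a 25.4 kcal/mol barrier in electronic energy above the minimum at the reactant end of the path at B3LYP/def2-SVP//B3LYP-D3(BJ)/def2-SVP in the gas phase. Put as a shift, at B3LYP-D3(BJ)/def2-SVP, in electronic energy, the D3(BJ) dispersion term moves the barrier, counted from the minimum at the reactant end of the path, by 0.3 kcal/mol, which counts as about the same. The matching reaction energy is a reaction energy of 11.2 kcal/mol in electronic energy between the minima at the two ends of the path at B3LYP/def2-SVP//B3LYP-D3(BJ)/def2-SVP in the gas phase.

What do the two levels with the other basis set say, each as a single point on the saddle point and on the minima at both sides? The next level in turn shows a 21.0 kcal/mol barrier in electronic energy above the minimum at the reactant end of the path at M06-2X/def2-TZVP//B3LYP-D3(BJ)/def2-SVP in the gas phase. As for the change, set against B3LYP-D3(BJ)/def2-SVP, M06-2X/def2-TZVP//B3LYP-D3(BJ)/def2-SVP lowers the barrier, counted from the minimum at the reactant end of the path, by 4.2 kcal/mol, both in electronic energy in the gas phase. Between reactant and product this level has a reaction energy of 1.4 kcal/mol in electronic energy between the minima at the two ends of the path at M06-2X/def2-TZVP//B3LYP-D3(BJ)/def2-SVP in the gas phase.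

There remains one level. The calculation finds a 17.9 kcal/mol barrier in electronic energy above the minimum at the reactant end of the path at ωB97M-V/def2-TZVP//B3LYP-D3(BJ)/def2-SVP in the gas phase. For the two ends of the path it has a reaction energy of 0.1 kcal/mol in electronic energy between the minima at the two ends of the path at ωB97M-V/def2-TZVP//B3LYP-D3(BJ)/def2-SVP in the gas phase. As for the barrier, set against B3LYP-D3(BJ)/def2-SVP, ωB97M-V/def2-TZVP//B3LYP-D3(BJ)/def2-SVP lowers the barrier, counted from the minimum at the reactant end of the path, by 7.2 kcal/mol, both in electronic energy in the gas phase.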